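Can you walk me along this reaction, from the two starting molecules to the ring?

Gladly, and we begin with the drawing: `CC/[CH:6]=[N+:3](/C)[CH2-:2].C/[CH:8]=[CH:7]/C>>CC[C@H:6]1[N:3](C)[CH2:2][C@@H:7](C)[C@@H:8]1C`. Take the first reactant, `[CH2-:2]/[N+:3](C)=[CH:6]\CC`, atom by atom. C6 carries an ethyl group and one hydrogen, and it is joined by a double bond to N3. N3 carries a methyl group and the formal positive charge. C2 is a methylene end on N3, and it carries the formal negative charge. The ends of this three-atom chain differ: C6 has the ethyl group, C2 has two hydrogens. In the second reactant, `C/[CH:8]=[CH:7]/C`, C7 and C8 are joined by a double bond, and each of them carries one methyl group and one hydrogen.

Now compare the right-hand side of the drawing. Two bonds form: C6-C8 and C2-C7. C6-N3 drops to a single bond, and C8-C7 drops to a single bond. The product as drawn has a five-membered ring with one nitrogen in it. The ethyl group stays on C6, the methyl groups stay on C7 and C8, and N3 keeps its methyl group. The formal charges on N3 and C2 are gone in the drawn product.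

As drawn, from left to right, this step is a 1,3-dipolar cycloaddition of an azomethine ylide to an alkene.

Before we follow the path, two conventions. The level is B3LYP-D3(BJ)/def2-SVP in the gas phase, the energies are given in electronic energy and a barrier is counted from the complex of the two partners, unless something else is named. Charges are IAO charges and bond orders are Wiberg bond orders in the IAO basis.

With those in hand, let us follow the reaction from the reactant end. Where does the transition state lie? The transition state comes at 36% of the stretch of the path in which the bonds change. The climb to that saddle point comes out as a barrier of 6.0 kcal/mol at B3LYP-D3(BJ)/def2-SVP in the gas phase, in electronic energy, above the complex of the two partners. The same climb stands at a barrier of 8.1 kcal/mol at ωB97M-V/def2-TZVP//B3LYP-D3(BJ)/def2-SVP in the gas phase, in electronic energy, above the complex of the two partners. How far have the two forming bonds come at the transition state? Early or late is judged here by the bond orders: on average the two forming bonds have come 26% of their way at the transition state (early under 40%, late over 60%), which makes it early; the place on the way, in per cent of the stretch, is a second measure. Which of C2-C7 and C6-C8 has come further there? C2-C7 and C6-C8 are about equally far along at the transition state.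

Now turn to the atom pairs C6 and C8, and C2 and C7. 49% of the way along the stretch of the path in which the bonds change, the electronic energy at B3LYP-D3(BJ)/def2-SVP in the gas phase lies 3.7 kcal/mol above the complex of the two partners; C6-C8 measures 2.27 Å (bond order 0.44), C2-C7 measures 2.31 Å (0.44). Do the two new bonds change one after the other, or together? Along the path C6-C8 and C2-C7 change together. Along the path the bonds change in one stage. By what point has each of them made half of its change? C6-C8 has made half of its change by 53% of the stretch of the path in which the bonds change, and C2-C7 has made half of its change by 53% of that stretch.

Once more, read the lengths of C6-C8 and C2-C7. 98% of the way along the stretch of the path in which the bonds change, the electronic energy at B3LYP-D3(BJ)/def2-SVP in the gas phase lies 45.1 kcal/mol below the complex of the two partners; C6-C8 measures 1.70 Å (bond order 0.92), C2-C7 measures 1.68 Å (0.93). From the point at 98% of that stretch the energy has 14.4 kcal/mol yet to fall to the minimum at the product end of the path. The step has a -59.5 kcal/mol reaction energy at B3LYP-D3(BJ)/def2-SVP in the gas phase, in electronic energy, between the minima at the two ends of the path.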